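On the alkyne `COC(=O)C[C:4]#[CH:1]`, C1 is the terminal carbon and bears a hydrogen, while C4 bears a methylene group that links the triple bond to a methyl ester. The methylene carbon stands between C4 and the ester group, so no reacting atom is bonded directly to the ester group. The partner `[N-:9]=[N+:5]=[O:8]` is nitrous oxide, with O8 and N9 as its two ends around N5, a formal negative charge on N9 and a formal positive charge on N5. The product side holds one molecule, `COC(=O)C[c:4]1[n:9][n:5][o:8][cH:1]1`. The step drawn here, read from left to right, is a 1,3-dipolar cycloaddition of nitrous oxide to an alkyne.

Two bonds form, O8-C1 and N9-C4: the oxygen end of nitrous oxide joins the terminal carbon of the alkyne, and the nitrogen end joins the carbon that bears the methylene group. These two new bonds close a ring of five atoms, and the methylene group with its ester stands outside that ring as a side chain. No connection between atoms is gone on the product side. O8-N5 drops to a single bond. C1-C4, a triple bond in the alkyne, stands in the product as a bond of the new ring. The formal charges on N9 and N5 have no counterpart in the product as drawn, which carries no formal charge on any atom.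

The class is one in which two molecules become one; the level is B3LYP-D3(BJ)/def2-SVP in the gas phase, for geometries and harmonic frequencies too; each reaction energy is the difference between the separate, relaxed molecules of the two sides: what the product side has, less what the reactant side has. For this step the calculation gives a reaction energy of -47.5 kcal/mol in electronic energy and of -43.7 kcal/mol with zero-point energy: its correction is +3.8 kcal/mol. The correction is a change in zero-point energy, the energy that every vibration keeps even at absolute zero: two molecules end as one, so free motion has turned into further vibrations, and the product side holds more zero-point energy. For the 30,156 computed steps of whatever class in which two molecules become one, the largest with 28 non-hydrogen atoms, the corrections have their median at +4.5 kcal/mol; +3.4 kcal/mol to +5.6 kcal/mol holds four in five; for a similar step of a class not counted here the rule by the count of molecules says: add 4.5 kcal/mol to its electronic reaction energy; margin 1.1 kcal/mol. That margin comes from the classes counted, most of them cycloadditions, and holds less often outside them. Among 119 counted steps of this class the median correction is +3.6 kcal/mol; +3.3 kcal/mol to +3.8 kcal/mol holds four in five; the step told here stands at the upper end of that range. The class's own rule puts the reaction energy with zero-point energy of a further step of the class at its electronic reaction energy plus 3.6 kcal/mol, margin 0.3 kcal/mol, that range's farthest reach from its median, which covers at least four in five of the counted steps; the two margins come from how far the corrections scatter; the error of the level itself is in neither. On this step the rule by the count of molecules gives -43.0 kcal/mol against -43.7 kcal/mol computed: 0.7 kcal/mol apart, inside the count's margin of 1.1 kcal/mol. Worked with the class's median, -47.5 kcal/mol plus 3.6 kcal/mol comes to -43.9 kcal/mol, which lies 0.2 kcal/mol from the computed -43.7 kcal/mol, inside the class's margin of 0.3 kcal/mol; of the two the class's rule lands nearer.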